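Which bonds have to be made and broken in `COC[N:3]=[N+:8]=[N-:4].CC(C)[C:7](C)=[CH2:2]>>COC[N:3]1[N:8]=[N:4][CH2:2][C@:7]1(C)C(C)C`? Look at the labels: N3-C7 forms and N4-C2 forms. No bond is drawn as breaking outright, but C7-C2 drops to a single bond and N3-N8 drops to a single bond. N3 carries the methoxymethyl group, C7 carries a methyl group and an isopropyl group, and C2 is a methylene end. The step drawn here, read from left to right, is a 1,3-dipolar cycloaddition of an azide to an alkene. At the saddle point, the reacting atoms form a ring of five atoms: N3, N8, N4, C2 and C7.

Where do the structures come from? The saddle point and the minima on both sides were optimised at B3LYP-D3(BJ)/def2-SVP, in gas phase. Every other level you meet here is a single point on those same structures. So what is open? How high is the barrier at each level, which way does each single point shift it, and what becomes of the reaction energy? What follows is electronic energy at B3LYP-D3(BJ)/def2-SVP in the gas phase, with each barrier counted from the separated molecules, wherever nothing else is named.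

Take the shifts, with the geometry's own level as your base each time. For your first single point, in electronic energy in the gas phase, the change from B3LYP-D3(BJ)/def2-SVP to B3LYP/6-31G(d)//B3LYP-D3(BJ)/def2-SVP raises the barrier, counted from the separated molecules, by 8.6 kcal/mol. Keep that functional and change the basis set, and in electronic energy in the gas phase, the change from B3LYP-D3(BJ)/def2-SVP to B3LYP/def2-SVP//B3LYP-D3(BJ)/def2-SVP raises the barrier, counted from the separated molecules, by 9.4 kcal/mol. Now take the geometry's own functional on another basis set: in electronic energy in the gas phase, the change from B3LYP-D3(BJ)/def2-SVP to B3LYP-D3(BJ)/def2-TZVP//B3LYP-D3(BJ)/def2-SVP raises the barrier, counted from the separated molecules, by 5.0 kcal/mol. What about a different functional? On its first basis set, in electronic energy in the gas phase, the change from B3LYP-D3(BJ)/def2-SVP to M06-2X/6-311+G(d,p)//B3LYP-D3(BJ)/def2-SVP raises the barrier, counted from the separated molecules, by 6.0 kcal/mol. On its second, in electronic energy in the gas phase, the change from B3LYP-D3(BJ)/def2-SVP to M06-2X/def2-TZVP//B3LYP-D3(BJ)/def2-SVP raises the barrier, counted from the separated molecules, by 9.6 kcal/mol.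

Now for the barriers themselves, in the same order. Your base is a barrier that comes to 12.5 kcal/mol in electronic energy above the separated molecules at B3LYP-D3(BJ)/def2-SVP in the gas phase. The first single point carries a barrier that comes to 21.1 kcal/mol in electronic energy above the separated molecules at B3LYP/6-31G(d)//B3LYP-D3(BJ)/def2-SVP in the gas phase. With the basis set changed, you have a barrier that comes to 21.9 kcal/mol in electronic energy above the separated molecules at B3LYP/def2-SVP//B3LYP-D3(BJ)/def2-SVP in the gas phase. The geometry's own functional on its other basis set brings a barrier that comes to 17.5 kcal/mol in electronic energy above the separated molecules at B3LYP-D3(BJ)/def2-TZVP//B3LYP-D3(BJ)/def2-SVP in the gas phase. The different functional brings a barrier that comes to 18.5 kcal/mol in electronic energy above the separated molecules at M06-2X/6-311+G(d,p)//B3LYP-D3(BJ)/def2-SVP in the gas phase. On its second basis set, you have a barrier that comes to 22.1 kcal/mol in electronic energy above the separated molecules at M06-2X/def2-TZVP//B3LYP-D3(BJ)/def2-SVP in the gas phase.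

And the other end of the step, with the product set against the separated molecules? Your base there is a reaction energy that comes to -30.4 kcal/mol in electronic energy between the separate, relaxed molecules of the two sides at B3LYP-D3(BJ)/def2-SVP in the gas phase. The first single point carries a reaction energy that comes to -21.7 kcal/mol in electronic energy between the separate, relaxed molecules of the two sides at B3LYP/6-31G(d)//B3LYP-D3(BJ)/def2-SVP in the gas phase. Its partner on the other basis set brings a reaction energy that comes to -20.8 kcal/mol in electronic energy between the separate, relaxed molecules of the two sides at B3LYP/def2-SVP//B3LYP-D3(BJ)/def2-SVP in the gas phase. Next in the order comes a reaction energy that comes to -22.2 kcal/mol in electronic energy between the separate, relaxed molecules of the two sides at B3LYP-D3(BJ)/def2-TZVP//B3LYP-D3(BJ)/def2-SVP in the gas phase. The different functional then brings a reaction energy that comes to -33.6 kcal/mol in electronic energy between the separate, relaxed molecules of the two sides at M06-2X/6-311+G(d,p)//B3LYP-D3(BJ)/def2-SVP in the gas phase. Last you have a reaction energy that comes to -29.1 kcal/mol in electronic energy between the separate, relaxed molecules of the two sides at M06-2X/def2-TZVP//B3LYP-D3(BJ)/def2-SVP in the gas phase.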